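`Fc1cccc([N:2]=[N+:6]=[N-:1])c1.CO[CH:7]=[CH2:3]`

Study notes on one azide and one alkene, to reread later. Start with the drawing. The azide chain runs N2, N6, N1. N2 is the nitrogen bonded to the benzene ring, and that ring also carries a fluorine meta to the azide. N6 is the central nitrogen, with the formal plus charge, and N1 is the terminal nitrogen, with the formal minus charge. On the alkene, C7 carries the methoxy group and one hydrogen, and C3 is the methylene end, with two hydrogens. The whole step as drawn: `Fc1cccc([N:2]=[N+:6]=[N-:1])c1.CO[CH:7]=[CH2:3]>>CO[C@H:7]1[N:1]=[N:6][N:2](c2cccc(F)c2)[CH2:3]1`.

The step drawn here, read from left to right, is a 1,3-dipolar cycloaddition of an azide to an alkene.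

Now the product side of the drawing. N2-C3 forms, and N1-C7 forms. Those are the two new bonds, and they join the chain of three nitrogens to the two alkene carbons. C3-C7 drops to a single bond, and N2-N6 drops to a single bond. The new ring holds five atoms: C7, N1, N6, N2 and C3, with a double bond between N1 and N6. The methoxy-bearing carbon is bonded to the terminal nitrogen, and the methylene end is bonded to the nitrogen that carries the benzene ring. C7 is a stereocentre in the product as drawn.

What stays open is how the energy and these two new bonds run along the path. Two conventions for these notes. Energies are given in electronic energy at B3LYP-D3(BJ)/def2-SVP in the gas phase and a barrier is counted from the complex of the two partners, unless something else is named. Also, by bond order is meant the Wiberg bond order in the IAO basis.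

The atoms to look at are N2 and C3, and N1 and C7. In the calculation, at 2% of the stretch of the path in which the bonds change, the electronic energy at B3LYP-D3(BJ)/def2-SVP in the gas phase is 12.0 kcal/mol above the complex of the two partners, with N2-C3 at 2.52 Å (bond order 0.06), N1-C7 at 2.64 Å (0.05).

Where does the transition state lie? The transition state comes at 44% of the stretch of the path in which the bonds change. The saddle point carries a 21.7 kcal/mol barrier at B3LYP-D3(BJ)/def2-SVP in the gas phase, in electronic energy, above the complex of the two partners, and beside it stands a 26.3 kcal/mol barrier at ωB97M-V/def2-TZVP//B3LYP-D3(BJ)/def2-SVP in the gas phase, in electronic energy, above the complex of the two partners.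

How far have the two forming bonds come there? At the transition state the two forming bonds stand, on average, at 35% of their change in bond order; under 40% counts as early and over 60% as late, so it is early; the per cent of the stretch measures something else, the place on the way.

Then back to N2-C3 and N1-C7: in the calculation, at 51% of the stretch of the path in which the bonds change, the electronic energy at B3LYP-D3(BJ)/def2-SVP in the gas phase is 21.3 kcal/mol above the complex of the two partners, with N2-C3 at 2.06 Å (bond order 0.42), N1-C7 at 2.09 Å (0.42).

From the point at 51% of that stretch the energy has 43.2 kcal/mol yet to fall to the minimum at the product end of the path. The calculation gives a reaction energy of -21.9 kcal/mol at B3LYP-D3(BJ)/def2-SVP in the gas phase, in electronic energy, between the minima at the two ends of the path.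

Do N2-C3 and N1-C7 change together or one after the other? Along the path N1-C7 and N2-C3 change together. N2-C3 reaches half of its change at 55% of the stretch of the path in which the bonds change, and N1-C7 reaches half of its change at 55% of that stretch.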